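Start with what you can read off the drawing, `[OH+]=C(/[CH:4]=[CH:6]/F)/[CH:8]=[CH:1]/c1ccccc1>>OC1=[CH:8][C@H:1](c2ccccc2)[C@@H:6](F)[CH+:4]1`. C6 bears a fluorine and a hydrogen, C1 bears a phenyl ring and a hydrogen, and each of these two carbons stands at the outer end of a vinyl arm. As drawn, from left to right, this step is a Nazarov cyclisation.

What is the reactant, then? You have a chain of five carbons, running C6, C4, a central carbon, C8 and C1, with two carbon-carbon double bonds in it, C6-C4 on one side of the central carbon and C8-C1 on the other. C4 and C8 each carry one hydrogen and flank the central carbon. That central carbon is joined by a double bond to an oxygen, and the oxygen holds a hydrogen and the formal positive charge.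

Which atoms have to meet? The two ends of the chain, the fluorine-bearing C6 and the phenyl-bearing C1: C6-C1 forms. Does anything break? Nothing does. C6-C4 drops to a single bond, and C8-C1 drops to a single bond, in the same step.

What do you get? The product `OC1=[CH:8][C@H:1](c2ccccc2)[C@@H:6](F)[CH+:4]1` holds a new five-membered ring, made of C1, C6, C4, C8 and the central carbon. C1 keeps its phenyl ring and C6 its fluorine, now as ring members joined to each other. The formal positive charge stands on C4, and the central carbon carries a neutral hydroxyl group and a double bond to C8.

Barriers from the reactant at its lowest located minimum, in electronic energy, in the gas phase, on geometries optimised at B3LYP-D3(BJ)/def2-SVP. This step's barrier is 27.0 kcal/mol at M06-2X/def2-TZVP and 25.0 kcal/mol at ωB97M-V/def2-TZVP: it moves by -2.0 kcal/mol. Over 130 steps of the class, computed alike, that change has a median of -0.7 kcal/mol; its middle eight tenths run from -1.4 kcal/mol to -0.2 kcal/mol: this step lies under the lower end of that span. What to allow for on a next step of this class computed alike: 0.7 kcal/mol around the barrier at M06-2X/def2-TZVP with the class's median added, as in eight of ten or more of these steps. This step's own sum, 26.3 kcal/mol, misses its barrier at ωB97M-V/def2-TZVP by 1.3 kcal/mol: more than the allowance; taken as it is, the barrier at M06-2X/def2-TZVP misses that at ωB97M-V/def2-TZVP by 2.0 kcal/mol; this step is one of the 130 steps counted.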